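Picture what the forecaster had in hand: two drawn structures, the list of bonds that change, and the question. It had no energy, no length and no bond order from any calculation. You are in the same position for the next minute, so look with me. The reaction is `N#C[C:5]#[N+:4][O-:3].O=C1C=C(Br)C(=O)[CH:7]=[CH:8]1>>N#C[C:5]1=[N:4][O:3][C@H:8]2C(=O)C=C(Br)C(=O)[C@@H:7]12`, and partner A is `N#C[C:5]#[N+:4][O-:3]`, which bears O3, N4 and C5, and partner B is `O=C1[CH:8]=[CH:7]C(=O)C(Br)=C1`, which bears C7 and C8. Partner A is a short chain in which O3, N4 and C5 follow one another, and C5 carries a cyano group. Partner B is a six-membered ring with two carbonyl groups, a bromine on one of its double bonds, and C7 and C8 as the other double bond. C5-C7 forms and O3-C8 forms, so a new five-membered ring is fused onto the old ring.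

How did the reasoning go? The forecaster reasoned that the cyano group pulls electron density out of the chain, and that the two carbonyl groups do the same to the double bond. With two such partners, it thought that neither orbital pairing would stand out, so the barrier should be of middling height. The forecaster judged the ring double bond reactive enough that the barrier should stay away from the high side. It also reasoned that counting from the complex of the two molecules would add something to the climb. For the geometry, the forecaster pictured C5 as the softer end of the chain, so C5-C7 was expected to be the tighter contact and O3-C8 the longer one. Each of C7 and C8 sits next to a carbonyl group, so the forecaster expected the gap between the two lengths to stay small. The forecaster argued that two pi systems are traded for two sigma bonds with much energy released, so the saddle point should lie on the reactant side of the midpoint.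

Now to the optimised saddle point, where the reacting atoms form a ring of five atoms. What is the carbon-carbon contact? The structure has a C5-C7 distance of 2.17 Å at the transition state, and the forecast of 2.20 Å for C5-C7 came out 0.03 Å too long, which counts as a hit. The oxygen end comes next, with an O3-C8 distance of 2.29 Å. The forecast of 2.40 Å for O3-C8 came out 0.11 Å too long, which counts as a hit.

How far along are the bonds? A word on definitions: charges are IAO charges and bond orders are Wiberg bond orders in the IAO basis, at B3LYP-D3(BJ)/def2-SVP. In the calculation C5-C7 has covered 32% of the way to its product bond order at the transition state, and O3-C8 has covered 25% of the way to its product bond order. Averaging them, on average the two forming bonds stand at 28% of their change in bond order. On the position of the saddle point, the blind forecast that the transition state would be early holds: the saddle point is early.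

That leaves the height. Here energies are given in electronic energy at ωB97M-V/def2-TZVP//B3LYP-D3(BJ)/def2-SVP in the gas phase, unless something else is named, and a barrier is counted from the complex of the two partners. You find a barrier of 16.8 kcal/mol in electronic energy above the complex of the two partners at ωB97M-V/def2-TZVP//B3LYP-D3(BJ)/def2-SVP in the gas phase. The blind forecast of 12.0 kcal/mol for the barrier in electronic energy above the complex of the two partners at ωB97M-V/def2-TZVP//B3LYP-D3(BJ)/def2-SVP in the gas phase came out 4.8 kcal/mol too low.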